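I start from the bonds in `C[Si](C)(C)[c:8]1[cH:9][cH:6]o[cH:3]1.FC[CH:1]=[O:2]>>C[Si](C)(C)[C:8]1=[CH:9][C@@H:6]2O[C@H:3]1[C@H:1](CF)[O:2]2`. Two bonds form: C3-C1 and C6-O2. No bond breaks outright. The rest is a shift of double bonds. C1-O2 drops to a single bond. C3-C8 and C9-C6 each drop to a single bond. C8-C9 rises to a double bond.

Now I read the partners. The diene is `C[Si](C)(C)[c:8]1[cH:9][cH:6]o[cH:3]1`, the heterodienophile `[O:2]=[CH:1]CF`. C3 and C6 are the two ring carbons beside the ring oxygen. That oxygen stays bonded to both of them. C1 is the aldehyde carbon and O2 is its oxygen. The fluoromethyl group stays on C1. The trimethylsilyl group stays on C8. C3 takes C1 and C6 takes O2, so a new two-atom bridge spans the old five-membered ring.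

As drawn, from left to right, this step is a hetero-Diels-Alder reaction of a diene with a heterodienophile.

At the saddle point the reacting atoms form a ring of six atoms, and the shape is endo. I take that saddle point and the minima on both sides as optimised at B3LYP-D3(BJ)/def2-SVP. Every other level is a single point on those structures.

Two questions are open. How far does the barrier differ between levels? What is the barrier at each of them? I settle the first question, then the second.

Here the level is B3LYP-D3(BJ)/def2-SVP in the gas phase, energies are told in electronic energy and a barrier is measured from the separated molecules, save where something else is named.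

I begin with a change of basis set alone. From B3LYP-D3(BJ)/def2-SVP to B3LYP-D3(BJ)/6-31G(d)//B3LYP-D3(BJ)/def2-SVP the barrier, counted from the separated molecules, falls by 1.7 kcal/mol; both barriers are in electronic energy in the gas phase. Next I keep that basis set and change the functional. From B3LYP-D3(BJ)/def2-SVP to M06-2X/6-31G(d)//B3LYP-D3(BJ)/def2-SVP the barrier, counted from the separated molecules, moves by 0.5 kcal/mol: the two values count as about the same; both barriers are in electronic energy in the gas phase. Two levels remain, both on one further basis set. From B3LYP-D3(BJ)/def2-SVP to PBE0-D3(BJ)/def2-TZVP//B3LYP-D3(BJ)/def2-SVP the barrier, counted from the separated molecules, rises by 1.4 kcal/mol; both barriers are in electronic energy in the gas phase. The remaining step takes me to the last of the levels. From B3LYP-D3(BJ)/def2-SVP to ωB97M-V/def2-TZVP//B3LYP-D3(BJ)/def2-SVP the barrier, counted from the separated molecules, rises by 4.1 kcal/mol; both barriers are in electronic energy in the gas phase.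

That settles the shifts, and I turn to the barriers themselves. Taking the levels in the same order, level after level on the same structures (the saddle point and the minima on both sides, from B3LYP-D3(BJ)/def2-SVP), the barrier in electronic energy above the separated molecules in the gas phase reads 15.9 kcal/mol at B3LYP-D3(BJ)/def2-SVP, 14.2 kcal/mol at B3LYP-D3(BJ)/6-31G(d), 15.4 kcal/mol at M06-2X/6-31G(d), 17.3 kcal/mol at PBE0-D3(BJ)/def2-TZVP and 20.0 kcal/mol at ωB97M-V/def2-TZVP.

One question is left, and it concerns the two ends of the step. What separates the bridged product from the two starting molecules? I take the levels in the same order again. The calculation gives a reaction energy of -0.1 kcal/mol at B3LYP-D3(BJ)/def2-SVP in the gas phase, in electronic energy, between the separate, relaxed molecules of the two sides. Next comes a reaction energy of -2.5 kcal/mol at B3LYP-D3(BJ)/6-31G(d)//B3LYP-D3(BJ)/def2-SVP in the gas phase, in electronic energy, between the separate, relaxed molecules of the two sides. With the change of functional I have a reaction energy of -7.1 kcal/mol at M06-2X/6-31G(d)//B3LYP-D3(BJ)/def2-SVP in the gas phase, in electronic energy, between the separate, relaxed molecules of the two sides. Then I write down a reaction energy of -2.4 kcal/mol at PBE0-D3(BJ)/def2-TZVP//B3LYP-D3(BJ)/def2-SVP in the gas phase, in electronic energy, between the separate, relaxed molecules of the two sides. I close with a reaction energy of -1.8 kcal/mol at ωB97M-V/def2-TZVP//B3LYP-D3(BJ)/def2-SVP in the gas phase, in electronic energy, between the separate, relaxed molecules of the two sides.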